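`C[C:5](=O)[C:8](O)(O)[CH:2](O)O`

Two hydroxyl groups stand on C8, two more stand on C2 beside H2, and C5, bonded to C8, is a ketone carbonyl carbon bearing a methyl group: `C[C:5](=O)[C:8](O)(O)[CH:2](O)O>>O[C:2](O)=[C:8](O)O.C[CH:5]=O`. A carbon-hydrogen bond forms, a carbon-carbon bond breaks, a carbon-hydrogen bond breaks and a carbon-carbon single bond becomes a double bond: this pattern the step shares with the other members of its class, steps that start from one molecule, all from two public data sets, all recomputed alike. For the class it counts which bonds change and which of them share an atom, nothing else in the molecule; no member has more than 10 non-hydrogen atoms. The reactant is a neutral four-carbon ketone whose chain runs from the methyl group through C5 and C8 to C2. H2 is the only hydrogen on C2, and neither C8 nor C5 bears one. Two bonds break and one forms: C2-H2 and C8-C5 break, and C5-H2 forms, which hands H2 from C2 to C5 and cuts the chain between C8 and C5. C8-C2 rises to a double bond. At the saddle point the reacting atoms C5, C8, C2 and H2 form a ring of four atoms. Two products result: tetrahydroxyethene, with its new C8-C2 double bond and two hydroxyl groups on each of these carbons, and acetaldehyde, where C5 now bears the former H2 in place of C8, alongside its methyl group and carbonyl oxygen. Both barriers are electronic energies in the gas phase, counted from the minimum at the reactant end of the path, on geometries from B3LYP-D3(BJ)/def2-SVP. 58.0 kcal/mol at B3LYP-D3(BJ)/def2-SVP, 63.6 kcal/mol at ωB97M-V/def2-TZVP: this step's barrier moves by +5.6 kcal/mol between the two. Eight of ten of the 309 steps of its class computed alike show a move between +0.1 kcal/mol and +5.4 kcal/mol, with a median of +2.7 kcal/mol: this step lies over the upper end of that span. The barrier at ωB97M-V/def2-TZVP of a next step computed alike is estimated by its barrier at B3LYP-D3(BJ)/def2-SVP with the class's median added, give or take 2.7 kcal/mol: in the class itself that held for eight of ten or more of the steps. This step's own two misses: 5.6 kcal/mol with nothing added, 2.9 kcal/mol with the median added (60.7 kcal/mol against 63.6 kcal/mol); the second is outside the allowance. This step belongs to the 309 steps counted.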